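What does the exchange of a hydroxy group for an amino group on a migrating carbonyl carbon do to the height of the barrier and to the geometry of the saddle point? The two reactions compared here differ in that one group alone. In the hydroxy member, `C[C:1]1=[N:9][O:5][C:4](C)([C:3](=O)O)C1`, a five-membered ring holds C1, N9, O5, C4 and one methylene carbon, and C4 carries a methyl group and a carboxylic acid group whose carbonyl carbon is C3. In the amino member, `CC1=NOC(C)(C(N)=O)C1`, the same position carries a primary amide group. The labelled equation of the hydroxy member is `C[C:1]1=[N:9][O:5][C:4](C)([C:3](=O)O)C1>>C[C@:1]1([C:3](=O)O)C[C-:4](C)[O+:5]=[N:9]1`, and that of the amino member is `C[C:1]1=[N:9][O:5][C:4](C)([C:3](N)=O)C1>>C[C@:1]1([C:3](N)=O)C[C-:4](C)[O+:5]=[N:9]1`.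

The drawn structures tell which bonds must change. The bond C4-C3 breaks and the bond C3-C1 forms, and the acyl group thereby moves across the ring from C4 to C1. In the product C4 is drawn with a negative formal charge and O5 with a positive one. At the transition state the reacting atoms C1, C3 and C4, together with the methylene carbon, form a ring of four atoms. The varied group sits directly on C3, the atom that takes part in both the breaking and the forming bond. How high is the barrier in each case? How long are the two bonds to C3 at the saddle point? Where does the step end?

For all that comes next, energies are given in electronic energy at ωB97M-V/def2-TZVP//B3LYP-D3(BJ)/def2-SVP in the gas phase, unless something else is named, and a barrier is counted from the minimum at the reactant end of the path. The calculation gives the effect of the exchange directly: from the amino member to the hydroxy member the barrier in electronic energy above the minimum at the reactant end of the path at ωB97M-V/def2-TZVP//B3LYP-D3(BJ)/def2-SVP in the gas phase goes down by 2.6 kcal/mol, from 68.0 kcal/mol to 65.4 kcal/mol.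

The transition states are then inspected bond by bond. The bond that C3 gives up comes up for inspection at the start, and the calculation finds that C4-C3 at the transition state of the amino member, 2.34 Å, is longer than that bond at the transition state of the hydroxy member, 2.30 Å. For the bond that C3 makes to the ring, the calculation finds that C3-C1 at the transition state of the amino member, 2.03 Å, is longer than that bond at the transition state of the hydroxy member, 1.99 Å. Within the hydroxy member, the calculation finds that C3-C1 at the transition state of the hydroxy member, 1.99 Å, is shorter than C4-C3, 2.30 Å. Within the amino member, C4-C3 at the transition state of the amino member, 2.34 Å, is longer than C3-C1, 2.03 Å.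

Distances are one description of a saddle point, and bond orders are another; the bond orders are of Wiberg's kind, in the IAO basis, at B3LYP-D3(BJ)/def2-SVP. By that description, the calculation finds that the two members are about the same in the share of its change in bond order that C3-C1 has made and the share of its change in bond order that C4-C3 has made, all at the transition state.

There remains the end of the step, with its charge-separated ring. Here the calculation finds that the reaction energy in electronic energy between the minima at the two ends of the path at ωB97M-V/def2-TZVP//B3LYP-D3(BJ)/def2-SVP in the gas phase for the hydroxy member, 44.3 kcal/mol, is lower than that for the amino member, 47.3 kcal/mol.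

Finally, the barriers at the level of the geometries can be set beside those given above. For the one, the calculation gives a barrier for the hydroxy member of 61.4 kcal/mol in electronic energy above the minimum at the reactant end of the path at B3LYP-D3(BJ)/def2-SVP in the gas phase. For the other, it gives a barrier for the amino member of 63.2 kcal/mol in electronic energy above the minimum at the reactant end of the path at B3LYP-D3(BJ)/def2-SVP in the gas phase.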